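As someone who makes molecules, I start with what is attached to what in `C=[C:1](C)[NH2:6].C/[N:8]=[CH:3]/O>>C=[C:1](C)[N:8](C)[CH:3](O)[NH2:6]`. In the first partner, C1 carries a methyl group, a methylene end through its double bond, and an amino group through N6. In the second partner, N8 carries a methyl group and is double-bonded to C3, while C3 carries a hydroxyl group and one hydrogen. Neither partner holds a ring, and the product holds none either.

Now compare the two sides of the arrow. C1 keeps its methyl group and its methylene end, but N8 is now bonded to it in place of the amino group. The amino group has moved over to C3, which ends up with the hydroxyl group, N6, N8 and its hydrogen. Two bonds form in this step: C3-N6 and N8-C1. C1-N6 breaks, and C3-N8 drops to a single bond. At the saddle point, the reacting atoms C1, N6, C3 and N8 form a ring of four atoms.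

The saddle point and the minima on both sides were optimised at B3LYP-D3(BJ)/def2-SVP, in the gas phase. Anyone planning around this swap has two questions. How high is the barrier? And how far does that number differ from level to level?

The level is B3LYP-D3(BJ)/def2-SVP in the gas phase and the energies are given in electronic energy, unless something else is named; a barrier is counted from the separated molecules. In the calculation, the swap costs a 59.5 kcal/mol barrier in electronic energy above the separated molecules at B3LYP-D3(BJ)/def2-SVP in the gas phase.

Single points on the same geometries bring in the other levels. The first of them returns a 66.0 kcal/mol barrier in electronic energy above the separated molecules at B3LYP/def2-SVP//B3LYP-D3(BJ)/def2-SVP in the gas phase. The next comes to a 61.4 kcal/mol barrier in electronic energy above the separated molecules at M06-2X/def2-TZVP//B3LYP-D3(BJ)/def2-SVP in the gas phase. The last one gives a 60.3 kcal/mol barrier in electronic energy above the separated molecules at ωB97M-V/def2-TZVP//B3LYP-D3(BJ)/def2-SVP in the gas phase.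

Now for the same three, each set against the level of the geometries. In electronic energy in the gas phase, the change from B3LYP-D3(BJ)/def2-SVP to B3LYP/def2-SVP//B3LYP-D3(BJ)/def2-SVP raises the barrier, counted from the separated molecules, by 6.6 kcal/mol. Next, in electronic energy in the gas phase, the change from B3LYP-D3(BJ)/def2-SVP to M06-2X/def2-TZVP//B3LYP-D3(BJ)/def2-SVP raises the barrier, counted from the separated molecules, by 1.9 kcal/mol. Finally, in electronic energy in the gas phase, the change from B3LYP-D3(BJ)/def2-SVP to ωB97M-V/def2-TZVP//B3LYP-D3(BJ)/def2-SVP moves the barrier, counted from the separated molecules, by 0.8 kcal/mol, which counts as about the same.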